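`Cl[C:2]#[N+:6][O-:4].CC/[CH:3]=[CH:7]\C`

Five atoms make up the ring in which everything happens here: C2, N6 and O4 from one partner, C3 and C7 from the other. The three-atom partner is `Cl[C:2]#[N+:6][O-:4]`, a chlorine on carbon C2, which is triply bonded to a positively charged N6, which in turn carries a negatively charged O4. The two-atom partner is `CC/[CH:3]=[CH:7]\C`, an alkene with an ethyl group on C3 and a methyl group on C7, both on the same side of the double bond as drawn. The product is `CC[C@@H:3]1[C:2](Cl)=[N:6][O:4][C@@H:7]1C`, a five-membered ring that keeps the chlorine on C2 and holds ethyl and methyl on neighbouring ring carbons.

Reading the two drawings against each other gives the list of changes. C2-C3 forms, a carbon-carbon bond. O4-C7 forms, a carbon-oxygen bond. C2-N6 drops to a double bond from the triple bond of the starting material, and C3-C7 drops to a single bond. The formal charges on N6 and O4 are gone in the product.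

That leaves the questions a drawing does not answer. How high is the climb? Where on the way does the top lie? Do the bonds change in one go, or is there a stop in between? And where do the ends of the two partners stand at the start and at the end of the stretch in which the bonds change?

Two conventions are needed for that. On energies, barriers are counted from the complex of the two partners; unless something else is named they are given in electronic energy, in the gas phase, at B3LYP-D3(BJ)/def2-SVP. On bonding, by bond order is meant the Wiberg bond order in the IAO basis, by charge the IAO charge.

Start at the reactant end and look at the two gaps that have to close, carbon to carbon and oxygen to carbon. In the calculation, at 3% of the stretch of the path in which the bonds change the electronic energy at B3LYP-D3(BJ)/def2-SVP in the gas phase is 6.6 kcal/mol above the complex of the two partners, with C2-C3 at 2.59 Å (bond order 0.06), O4-C7 at 2.67 Å (0.05).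

Next comes the top of the hill. The computed path shows a barrier of 9.3 kcal/mol in electronic energy above the complex of the two partners at B3LYP-D3(BJ)/def2-SVP in the gas phase. A second energy on the same geometries yields a barrier of 12.5 kcal/mol in electronic energy above the complex of the two partners at ωB97M-V/def2-TZVP//B3LYP-D3(BJ)/def2-SVP in the gas phase. As for its place, the transition state comes at 25% of the stretch of the path in which the bonds change, and judged by how far the bond changes have come, the transition state is early.

What about a stop on the way? Along the path the bonds change in one stage. For each of the two new bonds there is a halfway mark to note: C2-C3 is half changed at 44% of the stretch of the path in which the bonds change, and O4-C7 is half changed at 54% of that stretch.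

What remains is the product end. The things to look at there are again the two new ring bonds, now as parts of the closed ring, and the energy relative to the starting complex. According to the computed path, at 100% of the stretch of the path in which the bonds change the electronic energy at B3LYP-D3(BJ)/def2-SVP in the gas phase is 41.3 kcal/mol below the complex of the two partners, with C2-C3 at 1.56 Å (bond order 0.96), O4-C7 at 1.62 Å (0.83).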